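Notes to self on this one. What the forecaster could see: the structures, the bonds that change, the level and the medium. What it could not see: any number from the calculation. The step as drawn:

`CNC(=O)[C:6](/[CH:9]=[CH:2]/CCC[CH:5]=[CH2:4])=[CH2:8]>>CNC(=O)[C:6]1=[CH:9][C@@H:2]2CCC[C@@H:5]2[CH2:4][CH2:8]1`

The step drawn here, read from left to right, is an intramolecular Diels-Alder reaction.

Reading the structures first. C8 is double-bonded to C6, C6 is joined to C9, and C9 is double-bonded to C2, and this conjugated four-carbon unit is the diene. The amide group sits on C6. C5 and C4 make up the terminal vinyl group, and a chain of three methylene carbons links C5 to C2. Two bonds form, C2-C5 and C8-C4. C9-C6 rises to a double bond, while C2-C9, C6-C8 and C5-C4 each drop to a single bond. The product has a six-membered ring fused to a five-membered ring.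

For the barrier, the forecaster reasoned that the amide group on C6 would withdraw electron density from the diene. That should slow the reaction with an unactivated terminal alkene. The forecaster argued that the tether would remove much of the entropic cost. It expected some cost in return from the ring that the tether would have to close. The forecaster judged these effects against each other and settled on one figure for the barrier.

For the geometry, the forecaster reasoned that the chain would hold C2 and C5 close. C2-C5 should then be the shorter forming bond and the further along. The forecaster thought C8-C4 would be freer and would trail at a greater distance.

For the look of the transition state, the forecaster reasoned that both new bonds would still be long there. It also assumed that the diene would have lost only part of its conjugation. It concluded that the transition state would sit about midway along the path.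

Now the calculation. The path has a single stage.

Take C2-C5. For scale, the path ends with C2-C5 at 1.55 Å at the product end of the path. The optimised structure has C2-C5 at 2.42 Å at the transition state. The forecast of 2.20 Å for C2-C5 is 0.22 Å shorter than the calculated value.

Now the bond between the two methylene ends. Reading back along the path, the pair here is C8-C4 at 1.53 Å at the product end of the path and C8-C4 at 2.14 Å at the transition state. The forecast of 2.48 Å for C8-C4 is 0.34 Å longer than the calculated value. Side by side, C8-C4 at the transition state, 2.14 Å, is shorter than C2-C5, 2.42 Å.

Next question: how far along the path does this structure sit? Bond orders are Wiberg bond orders in the IAO basis and charges are IAO charges, at B3LYP-D3(BJ)/def2-SVP. The two forming bonds carry a C2-C5 bond order of 0.27 at the transition state and a C8-C4 bond order of 0.41. The three bonds of the diene carry a C2-C9 bond order of 1.55, a C9-C6 bond order of 1.31 and a C6-C8 bond order of 1.43. The vinyl group carries a C5-C4 bond order of 1.54. C2-C5 stands at 27% of its change in bond order, and C8-C4 stands at 41% of its change in bond order. The forecast that C2-C5 would be the shorter forming bond and the further along does not hold. On average the two forming bonds stand at 34% of their change in bond order. The blind forecast that the transition state would be central does not hold: this is an early transition state.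

On to the energies. Energies are given in electronic energy at B3LYP-D3(BJ)/def2-TZVP//B3LYP-D3(BJ)/def2-SVP in the gas phase, unless something else is named, and a barrier is counted from the minimum at the reactant end of the path. For the step as a whole, the calculation has a -33.9 kcal/mol reaction energy in electronic energy between the minima at the two ends of the path at B3LYP-D3(BJ)/def2-TZVP//B3LYP-D3(BJ)/def2-SVP in the gas phase.

One side check on the medium: going from the gas phase to the SMD (solvation model based on density) continuum model of acetonitrile at B3LYP-D3(BJ)/def2-SVP, in electronic energy, moves the barrier, counted from the reactant at its lowest located minimum, by 0.9 kcal/mol, which counts as about the same.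

Last, the height of the barrier. Keeping the structures of the saddle point and of the minima on both sides as B3LYP-D3(BJ)/def2-SVP gave them, the barrier in electronic energy above the minimum at the reactant end of the path in the gas phase is 16.2 kcal/mol at B3LYP-D3(BJ)/def2-SVP, 16.2 kcal/mol at B3LYP-D3(BJ)/6-31G(d), 22.3 kcal/mol at ωB97X-D/6-311+G(d,p), 22.8 kcal/mol at ωB97X-D/def2-TZVP and 18.5 kcal/mol at B3LYP-D3(BJ)/def2-TZVP. The blind forecast of 24.0 kcal/mol for the barrier in electronic energy above the minimum at the reactant end of the path at B3LYP-D3(BJ)/def2-TZVP//B3LYP-D3(BJ)/def2-SVP in the gas phase lies 5.5 kcal/mol over the calculated value. With the geometries unchanged, a better level, ωB97M-V/def2-TZVP, gives this step a barrier of 21.7 kcal/mol and a reaction energy of -42.0 kcal/mol.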